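`C[C:4](C)=[N+:8]=[N-:3].COC(=O)C[C:1]#[CH:7]>>COC(=O)C[C:1]1=[CH:7][N:3]=[N:8][C:4]1(C)C`

`C[C:4](C)=[N+:8]=[N-:3].FC(F)[C:1]#[CH:7]>>C[C:4]1(C)[N:8]=[N:3][CH:7]=[C:1]1C(F)F`

One class holds both reactions shown: taken from left to right as drawn, either one is a 1,3-dipolar cycloaddition of a diazo compound to an alkyne.

The single change between the two reactions is the group on C1 of the alkyne: the (methoxycarbonyl)methyl member carries there a methylene carbon bearing the methyl ester, and the difluoromethyl member a carbon bearing two fluorine atoms and one hydrogen. On the left-hand side of each reaction stand two molecules: the diazo compound, with two methyl groups on C4, N8 bonded to C4 and N3 at the end of the chain, and the alkyne, with C1 triply bonded to C7. On the right-hand side stands one molecule, built on a five-membered ring of C1, C7, N3, N8 and C4. The right-hand side has two bonds that the left-hand side lacks, C4-C1 and N3-C7. C4-N8 drops to a single bond, and C1-C7 drops to a double bond. The formal charges on N8 and N3 are gone. In both members the changed group is bonded directly to C1 on each side, an atom whose bonds change; on the right-hand side that atom is the ring carbon joined to C4 and C7. The ester group of the (methoxycarbonyl)methyl member stands one carbon away from C1, and the two fluorine atoms of the difluoromethyl member stand on the carbon bonded to C1.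

Neither kind of energy has structures of its own: structures and harmonic frequencies are those of B3LYP-D3(BJ)/def2-SVP; right-hand side less left-hand side, taken between the separate, relaxed molecules of the two sides: that is either member's reaction energy; reaction energies are ranked with their signs, the more negative being the lower, and not ranked at 1.0 kcal/mol or less apart; what is compared throughout is the reaction energy at B3LYP-D3(BJ)/def2-SVP in the gas phase; free energy is meant at 298.15 K, with each molecule as an ideal gas at 1 atm; both reactions join two molecules into one; the entropy lost with the free motion of two molecules enters only the free energy, with a plus sign.

In electronic energy the reaction energy of the (methoxycarbonyl)methyl member is -58.5 kcal/mol and that of the difluoromethyl member -61.7 kcal/mol; the difluoromethyl member's reaction energy is the lower of the two, by 3.2 kcal/mol.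

In free energy, -39.4 kcal/mol is computed as the reaction energy of the (methoxycarbonyl)methyl member, -42.9 kcal/mol as that of the difluoromethyl member: the difluoromethyl member is lower in reaction energy by 3.5 kcal/mol.

The difluoromethyl member's reaction energy less the (methoxycarbonyl)methyl member's equals the energy of an exchange on paper, in which the difluoromethyl member's reaction runs forwards and the (methoxycarbonyl)methyl member's backwards.

From electronic energy to free energy, +19.1 kcal/mol is the shift of the (methoxycarbonyl)methyl member's reaction energy and +18.8 kcal/mol that of the difluoromethyl member's; the difference reads -3.2 kcal/mol in electronic energy and -3.5 kcal/mol in free energy and so changes by 0.3 kcal/mol.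

In this class, where 329 pairs of 315 reactions are counted, the median sizes are 17.5 kcal/mol for the shift of a reaction energy and 0.5 kcal/mol for the change of a difference; in eight pairs out of ten the change stays at 1.3 kcal/mol or less; 261 pairs can be ranked in electronic energy, and in free energy the ranking is unchanged in 231, reversed in none and lost, as too close, in 30; that count includes this pair.

For a pair of the class that was not counted, take the difference in free energy to be its value in electronic energy: within 1.3 kcal/mol of that value eight times out of ten; of the 261 ranked pairs the ranking survives in 231; one reaction energy alone shifts by 17.5 kcal/mol in the median, at least double the 0.5 kcal/mol of a difference; the accuracy of the harmonic treatment is not what these counts test.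

This pair's own difference changes by 0.3 kcal/mol between the two settings, within the rule's 1.3 kcal/mol; in electronic energy as in free energy, the lower reaction energy belongs to the difluoromethyl member.

How often such an estimate holds was counted on some computed cases of the class; for further cases it may hold less often.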